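`Fc1ccccc1[C:1]#[N+:8][O-:9].C1CC1[C:5]#[CH:7]>>Fc1ccccc1-[c:1]1[n:8][o:9][cH:7][c:5]1C1CC1`

`Fc1ccccc1[C:1]#[N+:8][O-:9].FC(F)(F)[C:5]#[CH:7]>>Fc1ccccc1-[c:1]1[n:8][o:9][cH:7][c:5]1C(F)(F)F`

Taken from left to right as drawn, each of the two reactions is a 1,3-dipolar cycloaddition of a nitrile oxide to an alkyne.

One group is swapped between these two reactions: the cyclopropyl member has a cyclopropyl group on C5, and the trifluoromethyl member has a trifluoromethyl group there. On the left-hand side of each member stand two separate molecules. One is the same nitrile oxide in both: a fluorophenyl ring on C1, C1 triple-bonded to N8, and N8 bonded to O9, with a formal positive charge on N8 and a formal negative charge on O9. The other is a terminal alkyne, with C5 triple-bonded to C7 and a hydrogen on C7. On the right-hand side of each member stands one neutral molecule, a five-membered ring that runs C1, N8, O9, C7, C5 and back to C1. Two bonds are new there, the same two in both members: C1-C5 and O9-C7. No atom leaves, and no two atoms joined on the left-hand side come apart. The two triple bonds are gone: C1-N8 and C5-C7 are double bonds in the ring as drawn. The formal charges on N8 and O9 are gone as well. The changed group sits directly on C5, an atom whose bonds change. On the left-hand side C5 is an alkyne carbon; on the right-hand side it is a ring carbon bonded to both C1 and C7.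

Both reaction energies are defined alike: the difference between the separate, relaxed molecules of the two sides, with the left-hand side subtracted; which member has the lower, that is the more negative, reaction energy is said only for differences above 1.0 kcal/mol; what is compared throughout is the electronic reaction energy in the gas phase; the structures of reactants and products were optimised once, at B3LYP-D3(BJ)/def2-SVP, and both levels use them.

The cyclopropyl member has a reaction energy of -78.8 kcal/mol at B3LYP-D3(BJ)/def2-SVP, the trifluoromethyl member one of -84.6 kcal/mol: the trifluoromethyl member is lower in reaction energy by 5.8 kcal/mol.

For the reaction energy at ωB97M-V/def2-TZVP the calculation returns -82.9 kcal/mol for the cyclopropyl member and -88.2 kcal/mol for the trifluoromethyl member; the trifluoromethyl member's reaction energy is the lower of the two, by 5.3 kcal/mol.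

The difference, the trifluoromethyl member's reaction energy less the cyclopropyl member's, is itself a reaction energy: that of a formal exchange, the trifluoromethyl member's reaction run forwards and the cyclopropyl member's run backwards.

The shifts from B3LYP-D3(BJ)/def2-SVP to ωB97M-V/def2-TZVP are -4.1 kcal/mol (the cyclopropyl member) and -3.6 kcal/mol (the trifluoromethyl member); the difference reads -5.8 kcal/mol at B3LYP-D3(BJ)/def2-SVP and -5.3 kcal/mol at ωB97M-V/def2-TZVP and so changes by 0.5 kcal/mol.

The count for this class covers 245 pairs built from 172 reactions: by size, reaction energies shift by 3.2 kcal/mol in the median and differences change by 0.5 kcal/mol; eight in ten differences change by no more than 1.1 kcal/mol; of 156 pairs with a lower member at B3LYP-D3(BJ)/def2-SVP, that member is still the lower at ωB97M-V/def2-TZVP in 135, the other one in none, and the call is too close in 21; the pairs counted for the class include this pair.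

On a further pair from this class, the difference at B3LYP-D3(BJ)/def2-SVP is kept as the estimate at ωB97M-V/def2-TZVP, with 1.1 kcal/mol either way covering eight cases out of ten; of the 156 ranked pairs the ranking survives in 135; a difference changes by 0.5 kcal/mol in the median, a reaction energy on its own shifts by 3.2 kcal/mol: at least twice as much; the counts compare one setting with the other and give no verdict on either level.

Held against that rule, this pair's difference changes by 0.5 kcal/mol, within the rule's 1.1 kcal/mol; and the trifluoromethyl member keeps the lower reaction energy from B3LYP-D3(BJ)/def2-SVP to ωB97M-V/def2-TZVP.

How often such an estimate holds was counted on some computed cases of the class; for further cases it may hold less often.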